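On the reacting atoms of this molecule sit a cyano group and, one carbon along from it, an acetyl group, and the drawing gives the whole step: `CC(=O)[CH2:6][C:4]#[N:2]>>CC(=O)[CH2:6][N+:2]#[C-:4]`. The class of this step gathers steps that start from one molecule, drawn from two public data sets and recomputed at one level, in each of which, as here, a carbon-nitrogen bond forms and a carbon-carbon bond breaks. For the class it counts which bonds change and which of them share an atom, nothing else in the molecule; no member has more than 10 non-hydrogen atoms. The reactant, `CC(=O)[CH2:6][C:4]#[N:2]`, is a ketone that also carries a nitrile function, and its two functions are joined through one methylene carbon, C6. This C6 bears two hydrogens and has two carbon neighbours: the carbonyl carbon of the acetyl group, which carries no label, and C4. The atom C4 is the carbon of the cyano group, singly bonded to C6 and triply bonded to N2, and it carries neither a hydrogen nor a further substituent. The atom N2 is the terminal atom of the reactant chain and has C4 as its one neighbour. Every atom of the reactant is drawn uncharged. Two bonds change in this one step: C6-N2 forms and C6-C4 breaks. The product, `[C-:4]#[N+:2][CH2:6]C(C)=O`, is an isocyanide. In it, C6 bears the nitrogen N2 where the reactant had the carbon C4. The atom N2 now has two neighbours, C6 and C4, and bears a formal positive charge, while C4 is now terminal and bears a formal negative charge. In this class one molecule passes through the saddle point; its barriers here are measured from the minimum at the reactant end of the path, at B3LYP-D3(BJ)/def2-SVP, on that level's own geometries and harmonic frequencies, the gas ideal at 1 atm, 298.15 K. From electronic to Gibbs free energy a barrier adds three changes: zero-point energy, thermal enthalpy, and entropy times minus the temperature. This step has an electronic barrier of 63.8 kcal/mol; in free energy it stands at 62.7 kcal/mol: a correction of -1.1 kcal/mol. Four in five of 250 counted steps of the class show a correction from -3.3 kcal/mol to -1.3 kcal/mol, median -2.0 kcal/mol; this step's correction lies over that range. An estimate for a further step of the class: its electronic barrier with 2.0 kcal/mol taken off, give or take 1.3 kcal/mol; at least four counted steps in five bear that out. The rule's answer for this step is 61.8 kcal/mol, the calculated barrier 62.7 kcal/mol; they part by 0.9 kcal/mol: inside the margin; the margin is the greater distance from the median to an end of the range, so a step past the end nearer the median may still fall inside it.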